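Student: How high is the barrier for `COc1ccc([C:6]2=[C:2](C(F)(F)F)[CH2:9][S:7](=O)(=O)[CH2:3]2)cc1>>COc1ccc([C:6]([C:2](C(F)(F)F)=[CH2:9])=[CH2:3])cc1.O=[S:7]=O`, and what does its transition state look like?

Tutor: Good, let us take that slowly, from the structures onward. The forecaster's first thought on seeing these structures was that the two carbon-sulfur bonds should be weak and that the product should gain conjugation.

Let me lay out the drawn ring now, so that the labels mean something to you. The ring has five atoms: C6, C2, C9, S7 and C3. C6 carries the methoxyphenyl group and C2 carries the trifluoromethyl group. C9 and C3 are the two methylene carbons, and both are joined to the sulfone sulfur S7. On going to the product, C9-S7 and C3-S7 break, C9-C2 and C6-C3 each rise to a double bond, and C2-C6 drops to a single bond. S7 leaves with its two oxygens, and C9 and C3 end as the terminal carbons of the diene.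

The step drawn here, read from left to right, is a cheletropic loss of sulfur dioxide from a 3-sulfolene to a diene.

Back to the forecaster. It reasoned that both groups on the ring double bond would help to spread the partial radical character of the transition state. The forecaster expected a barrier somewhat lower than that of the unsubstituted ring. It also reasoned that the separated products should lie above the ring in electronic energy, and that the transition state should therefore sit roughly midway along the path. The forecaster judged the aryl group a better stabiliser of developing electron deficiency than the trifluoromethyl group. So it expected C3-S7 beside the aryl-bearing carbon to stretch further than C9-S7.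

Now we can go to the calculation, and we need a convention before any energy: what follows is electronic energy at ωB97M-V/def2-TZVP on geometries from B3LYP-D3(BJ)/def2-SVP in the gas phase wherever nothing else is named, with each barrier counted from the reactant at its lowest located minimum. For the whole step the calculation gives a reaction energy in electronic energy between the separate, relaxed molecules of the two sides at ωB97M-V/def2-TZVP//B3LYP-D3(BJ)/def2-SVP in the gas phase that comes to 17.3 kcal/mol. Next comes the climb you asked about. On the geometries optimised at B3LYP-D3(BJ)/def2-SVP, the saddle point's and those of the minima on both sides, the barrier in electronic energy above the reactant at its lowest located minimum in the gas phase comes to 20.9 kcal/mol at B3LYP-D3(BJ)/def2-SVP, 24.1 kcal/mol at B3LYP-D3(BJ)/6-31G(d), 29.4 kcal/mol at M06-2X/6-311+G(d,p), 33.3 kcal/mol at M06-2X/def2-TZVP and 35.3 kcal/mol at ωB97M-V/def2-TZVP. The blind forecast of 32.0 kcal/mol for the barrier in electronic energy above the reactant at its lowest located minimum at ωB97M-V/def2-TZVP//B3LYP-D3(BJ)/def2-SVP in the gas phase came out 3.3 kcal/mol too low.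

You may ask what a surrounding medium does to that climb. Going from the gas phase to the SMD (solvation model based on density) continuum model of acetonitrile at B3LYP-D3(BJ)/def2-SVP, in electronic energy, raises the barrier, counted from the reactant at its lowest located minimum, by 1.9 kcal/mol. Going from the gas phase to the SMD (solvation model based on density) continuum model of toluene at B3LYP-D3(BJ)/def2-SVP, in electronic energy, raises the barrier, counted from the reactant at its lowest located minimum, by 1.4 kcal/mol.

Let us look at the two breaking bonds next. At the start of the path the ring has C9-S7 measuring 1.83 Å at the reactant end of the path and C3-S7 measuring 1.83 Å. At the saddle point the optimised structure has C9-S7 measuring 2.47 Å at the transition state. The forecast of 2.32 Å for C9-S7 came out 0.15 Å too short, which counts as a hit. For its partner bond the calculation has C3-S7 measuring 2.15 Å, and the forecast of 2.48 Å for C3-S7 came out 0.33 Å too long. So the guess that C3-S7 would stretch further than C9-S7 did not hold.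

Lengths are one measure, and bond orders are another. By bond order is meant the Wiberg bond order in the IAO basis, by charge the IAO charge, at B3LYP-D3(BJ)/def2-SVP. The saddle point carries C9-S7 with a bond order of 0.27 at the transition state and C3-S7 with a bond order of 0.44. Within the carbon chain of the coming diene we find C9-C2 with a bond order of 1.44, C6-C3 with a bond order of 1.30 and C2-C6 with a bond order of 1.38. Look at the sulfur as well: the path starts from S7 with a charge of 1.93 e at the reactant end of the path and comes to S7 with a charge of 1.52 e at the transition state.

How far have the breaking bonds come, then? C9-S7 stands at 63% of its change in bond order, and C3-S7 stands at 44% of its change in bond order. The path has a single stage. The two breaking bonds have made 54% of their change in bond order on average at the transition state. That leaves the question of where the saddle point sits along the path: the blind forecast that the transition state would be central holds: this is a central transition state.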